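In `COc1cccc([C:3]#[CH:5])c1.C1CO[BH:8]O1>>COc1cccc(/[CH:3]=[CH:5]/[B:8]2OCCO2)c1`, the reacting carbons are the two ends of the triple bond C5-C3. C3 is bonded to the aryl ring, and that ring carries a methoxy group in the meta position to C3. C5 is the terminal carbon and carries one hydrogen, which it keeps on the product side. The second reactant is a five-membered ring with two oxygen atoms and two methylene carbons. B8 stands in that ring between the two oxygens and carries H8 as its one substituent outside the ring. On the product side, C3 carries the aryl ring and the former H8, and C5 carries B8, which keeps both ring oxygens. Two bonds form, C5-B8 and C3-H8, and one breaks, B8-H8. C5-C3 is drawn triple on the left and double on the right. Across that double bond the aryl ring and B8 stand on opposite sides, as the drawing has it. The methoxy group and the ring around B8 are drawn alike on both sides. As drawn, from left to right, this step is a hydroboration of an alkyne by a free monomeric borane, boron and hydrogen adding to one side over four centres.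

Two quantities remain open from the drawing: the place of the transition state along the path and the height of the barrier. Two conventions apply from here on. The level is B3LYP-D3(BJ)/def2-SVP in the gas phase, the energies are given in electronic energy and a barrier is counted from the complex of the two partners, unless something else is named. Further, by bond order is meant the Wiberg bond order in the IAO basis, by charge the IAO charge. The atoms to look at are C5, B8, C3 and H8: 1% into the stretch of the path in which the bonds change, the electronic energy at B3LYP-D3(BJ)/def2-SVP in the gas phase stands at 21.4 kcal/mol above the complex of the two partners; C5-B8 is 2.37 Å long (bond order 0.13), C3-H8 is 2.35 Å long (0.00), B8-H8 is 1.19 Å long (0.93).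

Where does the transition state lie? 39% of the stretch of the path in which the bonds change lies before the transition state. Early or late is judged here by the bond orders: on average the three forming and breaking bonds have come 33% of their way at the transition state (early under 40%, late over 60%), which makes it early; the place on the way, in per cent of the stretch, is a second measure. The bond to compare at that point is C5-B8. At the transition state, C3-H8 is less advanced than C5-B8. At the transition state, C5-B8 is further along than B8-H8.

How high is the barrier? The calculation gives a 39.2 kcal/mol barrier in electronic energy above the complex of the two partners at B3LYP-D3(BJ)/def2-SVP in the gas phase. Beside it stands a 39.2 kcal/mol barrier in electronic energy above the complex of the two partners at ωB97M-V/def2-TZVP//B3LYP-D3(BJ)/def2-SVP in the gas phase. The path has a single stage.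

Attention turns to H8, B8 and C3: 49% into the stretch of the path in which the bonds change, the electronic energy at B3LYP-D3(BJ)/def2-SVP in the gas phase stands at 30.6 kcal/mol above the complex of the two partners; C5-B8 is 1.63 Å long (bond order 0.75), C3-H8 is 1.34 Å long (0.48), B8-H8 is 1.37 Å long (0.39). At 49% of that stretch the path is not yet at its end: the energy there lies 77.2 kcal/mol above the minimum at the product end of the path. Over the whole path, the computed result is a reaction energy of -46.6 kcal/mol in electronic energy between the minima at the two ends of the path at B3LYP-D3(BJ)/def2-SVP in the gas phase.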